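`C[N+:9](C)([C@@H:5](CCC1CC1)[CH3:4])[O-:6]`

A: Start with C5 as drawn. It carries N9, the methyl carbon C4 and a chain of two methylene groups ending in a cyclopropyl ring. N9 bears two methyl groups and O6, with a formal plus charge on N9 and a formal minus charge on O6.

B: And the step itself?

A: It is drawn as `C[N+:9](C)([C@@H:5](CCC1CC1)[CH3:4])[O-:6]>>C1CC1CC[CH:5]=[CH2:4].C[N:9](C)[OH:6]`. O6 sits on N9 and H4 sits on C4. H4-O6 forms, H4-C4 breaks and C5-N9 breaks.

The step drawn here, read from left to right, is a Cope elimination.

B: What would one expect from the structures alone?

A: The forecaster reasoned that C4 offers an ordinary primary hydrogen with no activating group nearby. It expected the remote cyclopropyl ring to contribute nothing electronically. The barrier should then be that of an unactivated case. The forecaster expected the reaction to run downhill from the relief of charge separation and the gain of two molecules from one.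

B: How high is the barrier, then?

A: Unless something else is named, an energy here is an electronic energy at ωB97M-V/def2-TZVP on geometries from B3LYP-D3(BJ)/def2-SVP in the gas phase and a barrier is counted from the reactant at its lowest located minimum. The calculation gives a barrier that comes to 27.0 kcal/mol in electronic energy above the reactant at its lowest located minimum at ωB97M-V/def2-TZVP//B3LYP-D3(BJ)/def2-SVP in the gas phase. The blind forecast of 27.0 kcal/mol for the barrier in electronic energy above the reactant at its lowest located minimum at ωB97M-V/def2-TZVP//B3LYP-D3(BJ)/def2-SVP in the gas phase was exactly right, which counts as a hit.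

B: That is bare electronic energy. Which term comes next?

A: Zero-point energy is the vibrational energy that a molecule keeps even in its lowest vibrational state. With it the step shows a barrier that comes to 22.8 kcal/mol in electronic energy with zero-point energy above the reactant at its lowest located minimum at ωB97M-V/def2-TZVP//B3LYP-D3(BJ)/def2-SVP in the gas phase.

B: And enthalpy?

A: Enthalpy brings a barrier that comes to 22.8 kcal/mol in enthalpy above the reactant at its lowest located minimum at ωB97M-V/def2-TZVP//B3LYP-D3(BJ)/def2-SVP in the gas phase.

B: Free energy?

A: The harmonic treatment yields a barrier that comes to 22.7 kcal/mol in free energy (harmonic, 1 atm) above the reactant at its lowest located minimum at ωB97M-V/def2-TZVP//B3LYP-D3(BJ)/def2-SVP in the gas phase.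

B: What about the low modes?

A: Their separate treatment yields a barrier that comes to 22.7 kcal/mol in free energy (low modes after Grimme, 1 atm) above the reactant at its lowest located minimum at ωB97M-V/def2-TZVP//B3LYP-D3(BJ)/def2-SVP in the gas phase.

B: And the standard state?

A: The harmonic modes on the other standard state show a barrier that comes to 22.7 kcal/mol in free energy (harmonic, 1 M) above the reactant at its lowest located minimum at ωB97M-V/def2-TZVP//B3LYP-D3(BJ)/def2-SVP in the gas phase. The low-mode treatment on that standard state shows a barrier that comes to 22.7 kcal/mol in free energy (low modes after Grimme, 1 M) above the reactant at its lowest located minimum at ωB97M-V/def2-TZVP//B3LYP-D3(BJ)/def2-SVP in the gas phase.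

B: Where does the step lead?

A: The path ends with a reaction energy of -0.5 kcal/mol in electronic energy between the minima at the two ends of the path at B3LYP-D3(BJ)/def2-SVP in the gas phase. It also has a reaction energy of 2.3 kcal/mol in electronic energy between the minima at the two ends of the path at ωB97M-V/def2-TZVP//B3LYP-D3(BJ)/def2-SVP in the gas phase. The separated products show a reaction energy of 7.5 kcal/mol in electronic energy between the separate, relaxed molecules of the two sides at ωB97M-V/def2-TZVP//B3LYP-D3(BJ)/def2-SVP in the gas phase. The blind forecast of -10.0 kcal/mol for the reaction energy in electronic energy between the separate, relaxed molecules of the two sides at ωB97M-V/def2-TZVP//B3LYP-D3(BJ)/def2-SVP in the gas phase was 17.5 kcal/mol too low.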